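Two bonds have to be made in `O=[N+]([O-])c1cccc([N+:3]#[C-:9])c1.Cl[c:2]1[n:4][n:6][c:5](Cl)[n:1][n:8]1>>O=[N+]([O-])c1cccc([N:3]=[C:9]2[C@:2]3(Cl)[N:4]=[N:6][C@@:5]2(Cl)[N:1]=[N:8]3)c1`: C9-C2 and C9-C5. Both start from the terminal carbon C9 of the isocyanide and end on the two chlorine-bearing ring carbons, C2 and C5, which stand opposite each other in the six-membered ring. C9 comes to bridge the ring and keeps N3 as its other neighbour, and C2 and C5 each keep their chlorine. C2-N8, C2-N4, N1-C5 and C5-N6 each drop to a single bond, N8-N1 and N6-N4 each rise to a double bond, and C9-N3 is drawn as a double bond in the product. As drawn, from left to right, this step is a [4+1] cycloaddition of an isocyanide to a 1,2,4,5-tetrazine.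

How high is the saddle point of this step? From which starting point is that height counted, and how far does the number move when the level of theory or the medium changes? For the answers, the level is ωB97M-V/def2-TZVP//B3LYP-D3(BJ)/def2-SVP in the gas phase, the energies are given in electronic energy and a barrier is counted from the separated molecules, unless something else is named. On that footing the calculation finds a barrier of 15.6 kcal/mol above the separated molecules, in electronic energy at ωB97M-V/def2-TZVP//B3LYP-D3(BJ)/def2-SVP in the gas phase.

The two partners also meet in a complex at the reactant end of the path, and this minimum is a starting point of its own. Counted from there, the step has a barrier of 21.5 kcal/mol above the complex of the two partners, in electronic energy at ωB97M-V/def2-TZVP//B3LYP-D3(BJ)/def2-SVP in the gas phase. One and the same saddle point now carries two numbers. The distance between the two zeros can be stated directly: counted from the complex of the two partners the barrier in electronic energy at B3LYP-D3(BJ)/def2-SVP in the gas phase is 8.9 kcal/mol higher than counted from the separated molecules. One caution: in a basis of this size each partner borrows the other's basis functions once the two are close, which lowers the complex and the transition state by a few kcal/mol against the separated molecules (basis-set superposition).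

Next comes the level of theory, with the geometries held fixed. On the geometries optimised at B3LYP-D3(BJ)/def2-SVP, the saddle point's and those of the minima on both sides, the barrier in electronic energy above the separated molecules in the gas phase comes to 11.0 kcal/mol at B3LYP-D3(BJ)/def2-SVP, 9.7 kcal/mol at B3LYP-D3(BJ)/6-31G(d), 13.0 kcal/mol at M06-2X/6-311+G(d,p), 17.1 kcal/mol at ωB97X-D/def2-TZVP and 15.6 kcal/mol at ωB97M-V/def2-TZVP. Each of these can be set against the level of the geometries themselves. For the first comparison, in electronic energy in the gas phase, the change from B3LYP-D3(BJ)/def2-SVP to B3LYP-D3(BJ)/6-31G(d)//B3LYP-D3(BJ)/def2-SVP lowers the barrier, counted from the separated molecules, by 1.3 kcal/mol. Next, in electronic energy in the gas phase, the change from B3LYP-D3(BJ)/def2-SVP to M06-2X/6-311+G(d,p)//B3LYP-D3(BJ)/def2-SVP raises the barrier, counted from the separated molecules, by 2.0 kcal/mol. The last comparison of this kind is that in electronic energy in the gas phase, the change from B3LYP-D3(BJ)/def2-SVP to ωB97X-D/def2-TZVP//B3LYP-D3(BJ)/def2-SVP raises the barrier, counted from the separated molecules, by 6.1 kcal/mol.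

The medium comes last. At B3LYP-D3(BJ)/def2-SVP, in electronic energy, a conductor-like polarizable continuum model of toluene in place of the gas phase moves the barrier, counted from the separated molecules, by 0.3 kcal/mol: the two values count as about the same. Likewise, at B3LYP-D3(BJ)/def2-SVP, in electronic energy, a conductor-like polarizable continuum model of acetonitrile in place of the gas phase moves the barrier, counted from the separated molecules, by 0.3 kcal/mol: the two values count as about the same. In the third comparison, at B3LYP-D3(BJ)/def2-SVP, in electronic energy, the SMD (solvation model based on density) continuum model of toluene in place of the gas phase raises the barrier, counted from the separated molecules, by 1.7 kcal/mol. For the second solvent, at B3LYP-D3(BJ)/def2-SVP, in electronic energy, the SMD (solvation model based on density) continuum model of acetonitrile in place of the gas phase raises the barrier, counted from the separated molecules, by 1.2 kcal/mol.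

There remains the question of where the step leads. The path shows a 3.2 kcal/mol reaction energy between the minima at the two ends of the path, in electronic energy at B3LYP-D3(BJ)/def2-SVP in the gas phase. The step has a -0.6 kcal/mol reaction energy between the minima at the two ends of the path, in electronic energy at ωB97M-V/def2-TZVP//B3LYP-D3(BJ)/def2-SVP in the gas phase.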